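`COC(=O)[N-:1][N+:8](C)=[CH2:5].Fc1cccc([C:4]#[CH:6])c1>>COC(=O)[N:1]1[N:8](C)[CH2:5][CH:6]=[C:4]1c1cccc(F)c1`

`COC(=O)[N-:1][N+:8](C)=[CH2:5].N#CC[C:4]#[CH:6]>>COC(=O)[N:1]1[N:8](C)[CH2:5][CH:6]=[C:4]1CC#N`

Taken from left to right as drawn, each of the two reactions is a 1,3-dipolar cycloaddition of an azomethine imine to an alkyne.

One group is all that changes between the two structures: the group on C4 is a 3-fluorophenyl ring in the 3-fluorophenyl member and a cyanomethyl chain in the cyanomethyl member. On the left-hand side of each reaction stand two separate molecules. One is the azomethine imine, shared by both members: N1 carries the methoxycarbonyl group and a formal negative charge, and N8 carries a methyl group, a formal positive charge and a double bond to the methylene carbon C5. The other is a terminal alkyne, with hydrogen on C6 and the varied group on C4. On the right-hand side stands one molecule, a five-membered ring of N1, N8, C5, C6 and C4, with both formal charges gone. Two bonds are new on the right: C5-C6 and N1-C4. C5-N8 drops to a single bond, and C6-C4, triple on the left, is a double bond on the right. The varied group sits directly on C4, an atom whose bonds change, on both sides of each reaction. In the 3-fluorophenyl member a ring carbon is bonded to C4, and the fluorine stands two ring atoms further on from that carbon. In the cyanomethyl member a methylene carbon is bonded to C4, and the cyano group stands on that methylene carbon.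

The four numbers rest on the structures optimised in the gas phase; reaction energies are ranked with their signs, the more negative being the lower, and not ranked at 1.0 kcal/mol or less apart; for both members the reaction energy is taken between the separate, relaxed molecules of the two sides, right-hand side less left-hand side; what is compared throughout is the electronic reaction energy at B3LYP-D3(BJ)/def2-SVP. The 3-fluorophenyl member has a reaction energy of -66.3 kcal/mol in the gas phase, the cyanomethyl member one of -72.5 kcal/mol; the cyanomethyl member's reaction energy is the lower of the two, by 6.2 kcal/mol. In a conductor-like polarizable continuum model of acetonitrile the reaction energy of the 3-fluorophenyl member is -61.1 kcal/mol and that of the cyanomethyl member -64.7 kcal/mol; the two differ by 3.6 kcal/mol, with the cyanomethyl member the lower. The difference, the cyanomethyl member's reaction energy less the 3-fluorophenyl member's, is itself a reaction energy: that of a formal exchange, the cyanomethyl member's reaction run forwards and the 3-fluorophenyl member's run backwards. The 3-fluorophenyl member's reaction energy shifts by +5.2 kcal/mol between the gas phase and the conductor-like model of acetonitrile; the cyanomethyl member's shifts by +7.8 kcal/mol; that takes the difference from -6.2 kcal/mol to -3.6 kcal/mol: a change of 2.6 kcal/mol. Within the class (263 counted pairs from 257 reactions), the median shift of a reaction energy is 5.7 kcal/mol in size, the median change of a difference 0.6 kcal/mol; eight in ten differences change by 1.3 kcal/mol or less; a lower member is named in the gas phase in 197 pairs; in the conductor-like model of acetonitrile that member stays lower in 179, gives way in none, and the call is too close in 18; the pairs counted for the class include this pair. Looking ahead to the next pair of this class, carry the difference in the gas phase over unchanged; eight times out of ten the difference in the conductor-like model of acetonitrile lies within 1.3 kcal/mol of that; of the 197 ranked pairs the ranking survives in 179; a difference changes by 0.6 kcal/mol in the median, a reaction energy on its own shifts by 5.7 kcal/mol: at least twice as much; the counts compare one setting with the other and give no verdict on the continuum model. In this pair the difference changes by 2.6 kcal/mol, outside the rule's 1.3 kcal/mol; the ranking is the same both times: the cyanomethyl member lies lower in the gas phase and in the conductor-like model of acetonitrile.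

How often such an estimate holds was counted on some computed cases of the class; for further cases it may hold less often.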